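`C1C[C:8](=[O+:4][O-:5])C1.COCC1([SH:2])CC1`

The reacting carbon C8 of `[O-][O+]=C1CCC1` is a member of a four-membered carbocycle, and the reacting sulfur S2 of `COCC1(S)CC1` stands on a cyclopropane carbon that also bears a methoxymethyl group. With labels on the reacting atoms, the step is drawn as `C1C[C:8](=[O+:4][O-:5])C1.COCC1([SH:2])CC1>>COCC1([S:2][C:8]2([O:4][OH:5])CCC2)CC1`. As drawn, from left to right, this step is an addition of the S-H bond of a single thiol molecule across a carbonyl oxide, computed in the gas phase. The carbonyl oxide carries two formal charges: plus on O4, which is doubly bonded to C8, and minus on the terminal oxygen O5. In the thiol, H2 is the hydrogen on S2. The product side holds one molecule, `COCC1([S:2][C:8]2([O:4][OH:5])CCC2)CC1`, and it carries no formal charges. Two bonds are new there: C8-S2, which joins the thiol sulfur to the ring carbon of the carbonyl oxide, and O5-H2, which places the thiol hydrogen on the terminal oxygen. The S2-H2 bond is lost. C8-O4 drops to a single bond. C8 is bonded to three atoms in the carbonyl oxide and to four in the product. S2 changes from a thiol sulfur to a sulfide sulfur that links the cyclopropane carbon to C8. O5 becomes the end of a hydroperoxide group, and the inner oxygen of that group, O4, stands on C8. Geometries, harmonic frequencies and energies are all computed at B3LYP-D3(BJ)/def2-SVP in the gas phase; in this class two molecules become one; both reaction energies are taken between the separate, relaxed molecules of the two sides, the reactant side's energy being taken off the product side's; each species counts as an ideal gas at 1 atm, 298.15 K; what is called the entropy term is minus the temperature times the change of entropy: plus where entropy is lost, minus where it is gained. The electronic reaction energy of this step, -53.4 kcal/mol, becomes -33.5 kcal/mol in free energy: the correction amounts to +19.9 kcal/mol. By itself the entropy term is +15.3 kcal/mol: of two molecules' translation and rotation only one molecule's is left in the product; the remaining +4.6 kcal/mol of the correction comes from zero-point energy and thermal enthalpy. Whatever the class, over 30,148 computed steps in which two molecules become one, the largest with 28 non-hydrogen atoms, the corrections have +18.1 kcal/mol as their median, and four in five of them lie from +16.0 kcal/mol to +19.8 kcal/mol; without a class to go by, the rule by the count of molecules gives the estimate: the electronic reaction energy plus 18.1 kcal/mol, with a margin of 2.1 kcal/mol. The margin is too narrow for some kinds of joining, though, whose correction is only about 15 kcal/mol. In this class by itself 92 steps are counted: a median correction of +17.8 kcal/mol, with four in five from +17.0 kcal/mol to +19.1 kcal/mol; this step's own correction lies over that range. To estimate the reaction energy in free energy of a further step of this class, add 17.8 kcal/mol to its electronic reaction energy and allow a margin of 1.3 kcal/mol (how far that range reaches from its median: at least four in five of the counted steps stay within that margin); neither margin says how accurate a reaction energy is at this level: each measures the spread of the correction. For this step the count of molecules alone leads to -35.3 kcal/mol, the calculation to -33.5 kcal/mol: a gap of 1.8 kcal/mol, inside the count's margin of 2.1 kcal/mol. Worked with the class's median, -53.4 kcal/mol plus 17.8 kcal/mol comes to -35.6 kcal/mol, which lies 2.1 kcal/mol from the computed -33.5 kcal/mol, outside the class's margin of 1.3 kcal/mol; on this step the rule by the count of molecules is the closer of the two.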